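Start with what is drawn. One partner is `O=[C:6]=[O:7]`: a carbon, C6, held between two oxygens by double bonds, O7 being the one that takes part. The other partner is `[OH:5][N:3]=[O:2]`: nitrogen N3 carries a doubly bonded oxygen, O2, and a hydroxyl oxygen, O5, which holds H5. The product is `O=[C:6]([OH:7])[N+:3](=[O:2])[O-:5]`, a carboxylic acid group joined directly to a nitro group. To get there, N3-C6 forms, O7-H5 forms and O5-H5 breaks. The atoms H5, O5, N3, C6 and O7 close a ring of five in the transition state, so the hydrogen is handed across the ring while nitrogen and carbon join.

What would one expect from these structures alone? The forecaster reasoned that the carbon of the first partner should be a weak electrophile. It reasoned that the nitrogen of the second partner would be a feeble nucleophile, since its lone pair was mistakenly thought to be spread toward O2; in fact that pair lies in the molecular plane and is not conjugated with the N3-O2 π bond. The forecaster judged that a product with a formally positive nitrogen next to the carboxyl carbon would probably be uphill. From that it expected a late transition state and a high barrier. On sequence, the forecaster expected the attack of nitrogen on carbon to lead. The forecaster argued that charge would build on O7 and that this oxygen would then pull the hydrogen away from O5. It expected all of this to pass over one saddle, with no intermediate.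

Now walk the path. Two conventions are needed for that. For the energies, barriers are counted from the complex of the two partners; unless something else is named they are given in electronic energy, in the gas phase, at B3LYP-D3(BJ)/def2-SVP. For the bonds, by bond order is meant the Wiberg bond order in the IAO basis.

The place to look in the middle of the stretch is the gap between nitrogen and carbon, and which oxygen holds the hydrogen there. The calculation gives this much: at 49% of the stretch of the path in which the bonds change the electronic energy at B3LYP-D3(BJ)/def2-SVP in the gas phase is 20.4 kcal/mol above the complex of the two partners, with N3-C6 at 1.90 Å (bond order 0.33), O7-H5 at 1.52 Å (0.18), O5-H5 at 1.03 Å (0.66).

Where is the top? The calculation puts the transition state lies at 66% of the stretch of the path in which the bonds change. The climb to it comes out as a barrier of 25.6 kcal/mol in electronic energy above the complex of the two partners at B3LYP-D3(BJ)/def2-SVP in the gas phase. Energies at a second level on the same geometries give a barrier of 31.5 kcal/mol in electronic energy above the complex of the two partners at ωB97M-V/def2-TZVP//B3LYP-D3(BJ)/def2-SVP in the gas phase. On the height, the blind forecast of 48.0 kcal/mol for the barrier in electronic energy above the complex of the two partners at B3LYP-D3(BJ)/def2-SVP in the gas phase came out 22.4 kcal/mol too high. On the position of the saddle, the blind forecast that the transition state would be late does not hold: judged by how far the bond changes have come, the transition state is central.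

Beyond the top, the thing to check is where the hydrogen has ended up and how close nitrogen and carbon now stand. Near the product end of the stretch, at 98% of the stretch of the path in which the bonds change the electronic energy at B3LYP-D3(BJ)/def2-SVP in the gas phase is 19.6 kcal/mol above the complex of the two partners, with N3-C6 at 1.66 Å (bond order 0.64), O7-H5 at 1.00 Å (0.72), O5-H5 at 1.70 Å (0.12).

How are the two bonds to the hydrogen timed? According to the calculation, along the path O7-H5 and O5-H5 change together. On the sequence of attack and hydrogen shift, the blind forecast that N3-C6 would change before O5-H5 along the path has the numbers leaning for it: they put N3-C6 ahead in the middle of the stretch, though not by enough on every measure for a firm call. On the overall shape of the path, the forecast that the path would run in one stage holds: along the path the bonds change in one stage.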